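`c1ccc([N-:7][N+:6]#[CH:8])cc1.COB(OC)[C:4]#[CH:5]>>COB(OC)[c:4]1[cH:8][n:6][n:7](-c2ccccc2)[cH:5]1`

`c1ccc([N-:7][N+:6]#[CH:8])cc1.c1ccc([C:4]#[CH:5])nc1>>c1ccc(-[n:7]2[n:6][cH:8][c:4](-c3ccccn3)[cH:5]2)cc1`

The two reactions drawn here belong to one class: read from left to right, each is a 1,3-dipolar cycloaddition of a nitrile imine to an alkyne.

Same in the dimethoxyboryl member and the 2-pyridyl member: the nitrile imine and the way it adds. That molecule is a chain of three atoms, C8, N6 and N7. C8 is a terminal carbon with one hydrogen and a triple bond to N6, N6 has the formal plus charge, and N7 has the formal minus charge and carries a phenyl ring. The partner in each member is a terminal alkyne with the triple bond C4-C5: C5 carries a hydrogen and C4 carries the group. Two new bonds form, C8-C4 and N7-C5, and they close a ring of five atoms: C4, C5, N7, N6 and C8. No bond breaks as drawn. C8-N6 and C4-C5 stay in place as ring bonds, each drawn triple on the left and part of the ring on the right.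

The one thing changed is the group on C4. In the dimethoxyboryl member it is a boron atom with two methoxy groups, bonded to C4 through boron. In the 2-pyridyl member it is a pyridine ring, bonded to C4 through the ring carbon next to the ring nitrogen. Either way the group stands directly on a reacting atom, C4, which gains the new bond to C8. The products are pyrazoles: N7 carries the phenyl ring, N6 lies between N7 and C8, C5 and C8 each keep their hydrogen, and C4 keeps its group.

Both kinds of energy are computed on one set of geometries, optimised at B3LYP-D3(BJ)/def2-SVP, with the harmonic frequencies from there; either member's barrier starts from the separated molecules; every barrier below is computed at B3LYP-D3(BJ)/def2-SVP in the gas phase; which barrier is the lower is said only for gaps over 1.0 kcal/mol; the free energies are for 298.15 K, each molecule taken as an ideal gas at 1 atm; from two separated molecules a barrier in free energy also counts the free motion that is lost when the two move as one at the saddle point, which the electronic energy leaves out.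

In electronic energy, the dimethoxyboryl member has a barrier of 3.2 kcal/mol and the 2-pyridyl member one of 2.7 kcal/mol: 0.5 kcal/mol apart, and so too close to call.

In free energy one finds a barrier of 15.8 kcal/mol for the dimethoxyboryl member and of 14.6 kcal/mol for the 2-pyridyl member; the 2-pyridyl member's is the lower by 1.2 kcal/mol.

The barriers move by +12.6 kcal/mol for the dimethoxyboryl member and by +11.9 kcal/mol for the 2-pyridyl member between electronic energy and free energy: the gap (the 2-pyridyl member's barrier less the dimethoxyboryl member's) goes from -0.5 kcal/mol to -1.2 kcal/mol and so moves by 0.7 kcal/mol.

Taking the counted pairs of the class together, 35 pairs of 56 reactions, a gap moves by 0.4 kcal/mol in the median where a barrier moves by 12.4 kcal/mol (sizes alone), and by 0.8 kcal/mol or less in eight pairs of ten; 20 of the pairs have a gap that is called in electronic energy: in free energy the order is kept in 14 of these, turned round in none and too close to call in 6; this pair is one of those counted.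

Should a further pair of this class come up, carry the gap over from electronic energy to free energy unchanged and allow 0.8 kcal/mol, which covers eight cases of ten; a single barrier is another matter: its median move, 12.4 kcal/mol, is at least twice the gap's, 0.4 kcal/mol; the 0.8 kcal/mol comes from the spread of the gaps' moves and says nothing of the error of the harmonic treatment.

This pair's gap moves by 0.7 kcal/mol, within the allowance of 0.8 kcal/mol; and an order that cannot be called in electronic energy is called in free energy: the lower barrier is the 2-pyridyl member's.

How often such an estimate holds was counted on some computed cases of the class; for further cases it may hold less often.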